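The reactant `[H]/N=[C:2](/C/C(=N\[H])[C:7](N)=[O:5])[CH3:8]` is an open chain. C2 is an imine carbon that bears the methyl carbon C8 and a methylene group. That methylene group is bonded to a second imine carbon, which in turn carries the amide carbon C7. C7 bears an amino group and is doubly bonded to O5. In the product `[H]/N=[C:2]1/C/C(=N\[H])[C:7](N)([CH3:8])[O:5]1` a ring of five atoms holds O5, C2, the methylene carbon, the second imine carbon and C7. Three bonds differ between the two drawings: C2-O5 forms, C8-C7 forms, and C8-C2 breaks. C7-O5 drops to a single bond. The reacting atoms C2, O5, C7 and C8 make up a ring of four atoms at the saddle point.

From the structures the forecaster reasoned that methyl and oxygen exchange partners between C2 and C7 in one motion. It reasoned that a saturated carbon would have to be partly bonded to two centres at once, and that both pi systems would be disrupted before the new single bonds could compensate. The forecaster thought that the neighbouring nitrogen atoms could steady some positive charge on C2 and C7, but that the migrating methyl group would have no such help. The barrier was therefore expected to stand above that of an ordinary cyclisation. The forecaster judged oxygen closure onto C2 to be the easier partner, one that should complete late, so that this contact should still be long. The methyl group was expected to be largely detached from C2, since it would have to reach toward C7. The forecaster concluded that the cleavage at C2 would be further along than the closure by oxygen.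

The saddle point and the energies are the RGD1 data set's: electronic energies at B3LYP-D3/TZVP in the gas phase, each side as the set optimised it. The set assigned the saddle point to this reaction with a trained classifier and reports no path followed from it at a DFT level. Bond orders (Wiberg, IAO basis) and IAO charges are ours, at B3LYP-D3(BJ)/def2-SVP on the set's geometries.

The geometry of the four-atom ring comes with lengths of 2.52 Å for C8-C7 and 1.68 Å for C2-O5 and 2.23 Å for C8-C2 at the transition state. On the oxygen contact: the forecast of 2.00 Å for C2-O5 came out 0.32 Å too long. On the departing methyl group: the forecast of 2.15 Å for C8-C2 came out 0.08 Å too short, which counts as a hit. How far has each bond come? The bond orders say that C8-C2 stands at 68% of its change in bond order, and C2-O5 stands at 54% of its change in bond order. On these two bonds: the blind forecast that C8-C2 would be further along than C2-O5 at the transition state has the numbers leaning in its favour: they put C8-C2 ahead, though not by enough on every measure for a firm call. The new carbon-carbon bond is the remaining one: C8-C7 stands at 13% of its change in bond order at the transition state, and C8-C2 is further along than C8-C7 at the transition state. The methyl carbon sits between its two partners as C8 with a charge of -0.63 e at the transition state. On the position of the saddle point, the transition state is central. How high is it? The calculation gives a barrier above the reactant that comes to 87.7 kcal/mol. On this height: the blind forecast of 65.0 kcal/mol for the barrier came out 22.7 kcal/mol too low. For the two sides the calculation gives a reaction energy that comes to 10.5 kcal/mol. The way back has a reverse barrier above the product that comes to 77.2 kcal/mol.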